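`O=[S@@:2](C1OCCO1)[O:5][CH2:1][CH:7]=[CH2:3]`

The sulfur atom S2 of `[CH2:3]=[CH:7][CH2:1][O:5][S@@:2](=O)C1OCCO1` carries a doubly bonded oxygen, the oxygen O5 and a ring. That ring has five members, two of them oxygen atoms, and it is attached through the carbon that stands between those two oxygens. O5 links sulfur to the allyl chain: it is bonded to the methylene carbon C1, C1 is bonded to C7, and C7 is double-bonded to the terminal methylene carbon C3. The whole step as drawn is `O=[S@@:2](C1OCCO1)[O:5][CH2:1][CH:7]=[CH2:3]>>O=[S@:2](C1OCCO1)([CH2:3][CH:7]=[CH2:1])=[O:5]`.

The step drawn here, read from left to right, is a [2,3] rearrangement of an allyl sulfinate to an allyl sulfone.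

Two bonds are at stake: C3-S2 forms and C1-O5 breaks. In the same step, C3-C7 drops to a single bond, while C7-C1 rises to a double bond and O5-S2 rises to a double bond. In the product, S2 bears two oxygens, the ring and C3, and C1 has become the terminal methylene carbon. The charges are IAO charges and the bond orders are of Wiberg's kind, in the IAO basis, at B3LYP-D3(BJ)/def2-SVP.

How long are the two reacting bonds at the transition state, and how far has each come? Which one moves in the imaginary mode? Does charge gather on O5 as it parts from C1? Where does the saddle point lie between the two ends?

The reacting atoms S2, O5, C1, C7 and C3 form a ring of five atoms at the transition state, a structure with a single imaginary frequency of 295i cm-1. The optimised geometry there has lengths of 2.54 Å for C3-S2 and 2.10 Å for C1-O5 at the transition state. For scale, the path has a C1-O5 distance of 1.43 Å at the reactant end of the path and a C3-S2 distance of 1.84 Å at the product end of the path. In terms of progress, C3-S2 stands at 30% of its change in bond order at the transition state, and C1-O5 stands at 65% of its change in bond order. Along the path C3-S2 lags behind C1-O5. The motion at the saddle point tells the same bond apart: of the stretching of the two forming and breaking bonds in the imaginary mode, C1-O5 makes up 84%. Within the allyl chain, the calculation places C7-C1 with a bond order of 1.44 at the transition state and C3-C7 with a bond order of 1.51.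

On the question of charge, the oxygen appears as O5 with a charge of -0.57 e at the reactant end of the path and O5 with a charge of -0.75 e at the transition state. Its neighbour appears as S2 with a charge of 1.13 e at the reactant end of the path and S2 with a charge of 1.32 e at the transition state.

As for position, the saddle point is central, and the path has a single stage.

How high is this saddle point, and where does the step end? Barriers are counted from the reactant at its lowest located minimum; unless something else is named they are given in free energy (harmonic, 1 atm), in the gas phase, at ωB97M-V/def2-TZVP//B3LYP-D3(BJ)/def2-SVP. For the climb, the calculation gives a 35.0 kcal/mol barrier at ωB97M-V/def2-TZVP//B3LYP-D3(BJ)/def2-SVP in the gas phase, in free energy (harmonic, 1 atm), above the reactant at its lowest located minimum. The step ends with a -11.1 kcal/mol reaction energy at ωB97M-V/def2-TZVP//B3LYP-D3(BJ)/def2-SVP in the gas phase, in free energy (harmonic, 1 atm), between the reactant and the product, each at its lowest located minimum.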